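I look at the two drawings and nothing else. The benzyl member is `CO[C:1](=[CH2:7])[O:6][CH2:4][C:5]#[C:9]Cc1ccccc1`. The dimethoxymethyl member is `COC(OC)[C:9]#[C:5][CH2:4][O:6][C:1](OC)=[CH2:7]`. In each, C1 bears a methoxy group, a double bond to the methylene C7, and O6. O6 links C1 to the methylene C4. C4 sits on the alkyne carbon C5, and C5 is triply bonded to C9. C9 carries the group that differs. I commit to that: the rest of the two molecules is the same.

Now the step as drawn: `CO[C:1](=[CH2:7])[O:6][CH2:4][C:5]#[C:9]Cc1ccccc1>>CO[C:1]([CH2:7][C:9](Cc1ccccc1)=[C:5]=[CH2:4])=[O:6]`. C7-C9 forms. O6-C4 breaks. C1-O6 rises to a double bond, and C4-C5 rises to a double bond too. C7-C1 drops to a single bond, and C5-C9 drops to a double bond. The product here is the allene `C=C=C(CC(=O)OC)Cc1ccccc1`. The dimethoxymethyl member runs through the same bond changes and ends as `C=C=C(CC(=O)OC)C(OC)OC`. The reacting atoms form a ring of six atoms at the transition state in both members.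

So the change sits directly on an atom that takes a new bond. On C9 stands either a methylene joined to a phenyl ring, or a carbon bearing two methoxy groups.

What would one expect from the structures alone? The forecaster pictured negative character on the propargyl half around C5 and C9 at the transition state. It reasoned that a group pulling electron density through the bonds should stabilise that transition state. The two oxygens of the dimethoxymethyl group should pull harder than a benzyl group behind its insulating methylene. The forecaster expected the dimethoxymethyl member to have the lower barrier and put a figure on the gap.

What follows is electronic energy at ωB97M-V/def2-TZVP on geometries from B3LYP-D3(BJ)/def2-SVP in the gas phase, with each barrier counted from the minimum at the reactant end of the path, wherever nothing else is named. The blind forecast that the dimethoxymethyl member would have the lower barrier holds: the barrier in electronic energy above the minimum at the reactant end of the path at ωB97M-V/def2-TZVP//B3LYP-D3(BJ)/def2-SVP in the gas phase for the benzyl member, 21.9 kcal/mol, is higher than that for the dimethoxymethyl member, 20.3 kcal/mol. As to the size of the gap, the blind forecast of 1.5 kcal/mol for the gap by which the dimethoxymethyl member would lie below the other, both barriers taken in electronic energy above the minimum at the reactant end of the path at ωB97M-V/def2-TZVP//B3LYP-D3(BJ)/def2-SVP in the gas phase, came out 0.1 kcal/mol too small, which counts as a hit. Between the two members, the barrier in electronic energy above the minimum at the reactant end of the path at ωB97M-V/def2-TZVP//B3LYP-D3(BJ)/def2-SVP in the gas phase of the dimethoxymethyl member lies 1.6 kcal/mol below that of the benzyl member.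

Now the transition states, one bond at a time. The group stands on C9. The bond to ask about now is C7-C9. C7-C9 at the transition state of the dimethoxymethyl member, 2.25 Å, is shorter than that bond at the transition state of the benzyl member, 2.30 Å. I turn to the breaking bond, O6-C4. O6-C4 at the transition state of the benzyl member, 1.75 Å, is longer than that bond at the transition state of the dimethoxymethyl member, 1.65 Å.

Lengths are one measure, bond orders another. Bond orders are Wiberg bond orders in the IAO basis, at B3LYP-D3(BJ)/def2-SVP. How far have the two bonds come? The mean share of their change in bond order that the two forming and breaking bonds have made at the transition state of the benzyl member, 34%, and that at the transition state of the dimethoxymethyl member, 30%, are about the same. The transition state is early in both members. How evenly do they change? The synchronicity at the transition state of the dimethoxymethyl member, 1.00, is larger than that at the transition state of the benzyl member, 0.84, and O6-C4 and C7-C9 are about equally far along at the transition state of the dimethoxymethyl member.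

Where does the step end? The reaction energy in electronic energy between the minima at the two ends of the path at ωB97M-V/def2-TZVP//B3LYP-D3(BJ)/def2-SVP in the gas phase for the dimethoxymethyl member, -43.6 kcal/mol, is lower than that for the benzyl member, -41.1 kcal/mol.

Does the O6-C4 distance at the transition state go along with the barrier here?

In this pair the lower barrier in electronic energy above the minimum at the reactant end of the path at ωB97M-V/def2-TZVP//B3LYP-D3(BJ)/def2-SVP in the gas phase goes with the shorter O6-C4 distance at the transition state.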